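The reactant side is a single molecule: a five-membered ring of two carbons and three oxygens in a row, with a dimethoxyboryl group on one ring carbon and a plain methylene group beside it. The whole step is `COB(OC)[C@H:9]1[O:7][O:6][O:3][CH2:5]1>>[O:3]=[CH2:5].COB(OC)/[CH:9]=[O+:7]\[O-:6]`. The ring comes apart into formaldehyde and a boryl-substituted carbonyl oxide: C9-C5 breaks and O6-O3 breaks. In the calculation the product end of the path is one complex in which the product molecules lie side by side.

Reactant end of the path, transition state, product end: in that order, the labelled atoms' IAO charges, at B3LYP-D3(BJ)/def2-SVP, in e: C9 -0.09, -0.05, 0.02; O7 -0.23, 0.02, 0.07; O6 -0.06, -0.21, -0.44; O3 -0.18, -0.35, -0.34; C5 -0.04, 0.01, 0.15. O3 is the ring oxygen bonded to the methylene carbon, the one that ends up as the formaldehyde oxygen, and on the way to the transition state O3 has become more negative by 0.17 e: the largest such shift among the labelled atoms. O7 is the ring oxygen attached to the carbon that carries the boryl group, drawn with a formal positive charge in the carbonyl oxide, and on the way to the transition state O7 has become more positive by 0.25 e: the largest such shift among the labelled atoms.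

Bond by bond, the Wiberg order (IAO basis, at B3LYP-D3(BJ)/def2-SVP) at the reactant end of the path, the transition state, the product end: C9-C5 0.96, 0.55, 0.00; O6-O3 1.00, 0.36, 0.00; C9-O7 0.94, 1.16, 1.56; O3-C5 0.97, 1.44, 1.98. O6-O3 is one of the two oxygen-oxygen bonds of the ring and C9-C5 is its only carbon-carbon bond, and of the bonds that form or break, O6-O3, which breaks, has come furthest at the transition state, 64% of its change in bond order, and C9-C5, which breaks, least, 42%. A synchronicity of 1 would mean that the bonds that form or break (C9-C5 and O6-O3) have all gone through the same share of their change in bond order at the transition state; it is 0.80, and the bonds that only change their order are not counted in it. The Wiberg orders of an atom's own changing bonds, summed at the reactant end of the path, then at the transition state, then at the product end: O3 (O6-O3 and O3-C5): 1.97, 1.80, 1.98, with its lowest value at the transition state. For opening the trioxygen ring at these two bonds the computed path shows a barrier in electronic energy above the reactant at its lowest located minimum at ωB97M-V/def2-TZVP//B3LYP-D3(BJ)/def2-SVP in the gas phase that comes to 26.8 kcal/mol. ωB97M-V/def2-TZVP puts the barriers of this class too high, and here B3LYP-D3(BJ)/def2-SVP happens to be the better guide: in the gas phase it gives this step an electronic barrier of 16.0 kcal/mol above the reactant at its lowest located minimum.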